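`C/[C:7](=N/N)[O:1][C:9](=O)[NH:4]N`

N4-C7 has to form, and C7-O1 and N4-C9 have to break, in this reaction: `C/[C:7](=N/N)[O:1][C:9](=O)[NH:4]N>>C/[C:7](=N/N)[NH:4]N.O=[C:9]=[O:1]`. The steps of one class all share one pattern of changing bonds between the same elements; in this step a carbon-nitrogen bond forms, a carbon-nitrogen bond breaks, a carbon-oxygen bond breaks and a carbon-oxygen single bond becomes a double bond; the members are steps that start from one molecule, taken from two public data sets and computed anew. In the steps of one class the same bonds change and the same ones share an atom; the members have at most 10 non-hydrogen atoms. The reactant, `C/[C:7](=N/N)[O:1][C:9](=O)[NH:4]N`, is one open chain. C7 carries a methyl group, a double bond to a nitrogen that ends in an amino group, and O1. O1 links C7 to C9, a carbonyl carbon. Beyond O1 and its carbonyl oxygen, C9 bears N4. N4 carries one hydrogen and an amino group of its own. The path along the chain from C7 to N4 runs through O1 and C9. At the saddle point N4, C7, O1 and C9 are the reacting atoms, and they form a ring of four atoms. In the step C9-O1 rises to a double bond. In the product `C/[C:7](=N/N)[NH:4]N`, C7 bears N4 where it bore O1, and N4 bears C7 where it bore C9. The second product, `O=[C:9]=[O:1]`, is carbon dioxide, with C9 bearing O1 and the former carbonyl oxygen through two double bonds. In this class one molecule passes through the saddle point; level, geometries and harmonic frequencies: B3LYP-D3(BJ)/def2-SVP, gas phase; both barriers count from the minimum at the reactant end of the path. At absolute zero the vibrations still hold energy, the zero-point energy; its change up to the saddle point corrects the electronic barrier. This step has an electronic barrier of 46.0 kcal/mol; with zero-point energy it stands at 44.3 kcal/mol: a correction of -1.7 kcal/mol. Four in five of 123 counted steps of the class show a correction from -2.9 kcal/mol to -1.2 kcal/mol, median -1.9 kcal/mol; this step's correction lies inside that range. Taking 1.9 kcal/mol off the electronic barrier of each of these steps gave the one with zero-point energy to within 1.0 kcal/mol in at least four cases in five: the margin to keep. Here: 46.0 kcal/mol less 1.9 kcal/mol leaves 44.1 kcal/mol, against 44.3 kcal/mol computed: 0.2 kcal/mol apart, inside the margin.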